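The forecaster pictured the step as a methyl shift between two nitrogen atoms that would split the chain lying between them. The structures themselves can be read directly. In the reactant `[H]/N=[N:1]/[C:5](=N\[H])[NH:9][CH3:4]` the carbon C5 carries three nitrogen atoms: an imino nitrogen, the diazene nitrogen N1 and the amino nitrogen N9, which bears the methyl carbon C4. On the product side stand two molecules, `[H]/N=[N:1]/[CH3:4]` and `N=[C:5]=[NH:9]`. Between the two drawings C4-N1 forms, C4-N9 breaks and C5-N1 breaks, while N9-C5 rises to a double bond. The four reacting atoms C4, N9, C5 and N1 make a ring of four atoms at the saddle point.

The forecaster reasoned that a methyl transfer within four centres should be costly. It reasoned that the migrating carbon would have only one orbital to share between the bond given up and the bond taken on. The methyl group was expected to go through a flattened, inverted arrangement. The forecaster thought that the gain from the two products would do little for the barrier, because the link from C5 to N1 would have to stretch before the lone pair on N9 could go into the new double bond. The forecaster argued that conjugation of N9 with C5 would add to the cost of giving up the methyl group. The methyl carbon was expected to be shared almost evenly between N9 and N1, so that both partial bonds should be long and alike. From that even sharing the forecaster inferred a central transition state.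

The geometry comes next. The calculation gives a saddle point with 2.04 Å for C4-N1 and 2.18 Å for C4-N9 and 1.50 Å for C5-N1 at the transition state. For the two contacts of the methyl carbon, C4-N1 at the transition state, 2.04 Å, is shorter than C4-N9, 2.18 Å. A word on definitions is needed for the electronic description: charges are IAO charges and bond orders are Wiberg bond orders in the IAO basis, at B3LYP-D3(BJ)/def2-SVP on the data set's geometries. The methyl carbon shows a bond order of 0.44 for C4-N1 at the transition state and a bond order of 0.41 for C4-N9. The other two ring bonds show a bond order of 0.86 for C5-N1 and a bond order of 1.32 for N9-C5. On how far each bond has come: C4-N1 has made 42% of its change in bond order, C4-N9 has made 60% of its change in bond order, and C5-N1 has made 16% of its change in bond order. Over the set, the three forming and breaking bonds have made 40% of their change in bond order on average. The charges found by the calculation are C4 with a charge of -0.27 e and N9 with a charge of -0.49 e.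

The energies need a convention: the level is B3LYP-D3/TZVP in the gas phase and the energies are given in electronic energy, unless something else is named; a barrier is counted from the reactant as the data set optimised it on its own. The RGD1 data set reports no path followed from this saddle point at a DFT level; it assigned the saddle point to this reaction with a trained classifier; the energies, at B3LYP-D3/TZVP, are the set's own, and the bond orders and charges are ours, at B3LYP-D3(BJ)/def2-SVP on the set's geometries. The calculation gives a barrier in electronic energy at B3LYP-D3/TZVP in the gas phase (above the reactant as the data set optimised it on its own) that comes to 79.8 kcal/mol. For the balance of the two sides it gives an 18.4 kcal/mol reaction energy in electronic energy at B3LYP-D3/TZVP in the gas phase (between the molecules of the two sides, each as the data set optimised it on its own). The way back has a 61.4 kcal/mol reverse barrier in electronic energy at B3LYP-D3/TZVP in the gas phase (above the separate products, each as the data set optimised it on its own).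

The verdicts can now be taken item by item. On the forming bond: the blind forecast of 2.10 Å for C4-N1 at the transition state came out 0.06 Å too long, which counts as a hit. On the breaking bond to the methyl carbon: the forecast of 2.05 Å for C4-N9 came out 0.13 Å too short, which counts as a hit. On the position of the saddle point: the blind forecast that the transition state would be central does not hold: the transition state is early. On the barrier: the blind forecast of 48.0 kcal/mol for the barrier in electronic energy at B3LYP-D3/TZVP in the gas phase (above the reactant as the data set optimised it on its own) came out 31.8 kcal/mol too low.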